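Here is the problem as it is set. We are given the reaction `[H]/N=[N:7]\[O:5]C.C/[CH:6]=[CH:9]\C>>[H]/N=[N:7]\[CH:9](C)[CH:6](C)[O:5]C`, in which an alkene and a methoxy-substituted diazene give one molecule. How high is the barrier, and how do the two forming bonds, O5-C6 and N7-C9, compare at the transition state? On the convention of the answer: barriers are counted from the separate reactants, each as the data set optimised it on its own; unless something else is named they are given in electronic energy, in the gas phase, at B3LYP-D3/TZVP. The RGD1 data set gives the energies, at B3LYP-D3/TZVP; ours, on the set's geometries, are the bond orders and charges, at B3LYP-D3(BJ)/def2-SVP; the set assigned the saddle point to this reaction with a trained classifier, and it reports no path followed from it at a DFT level.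

Let us read the structures. In the reactant `[H]/N=[N:7]\[O:5]C`, N7 carries the methoxy oxygen O5 and is doubly bonded to the other nitrogen. In the reactant `C/[CH:6]=[CH:9]\C`, C6 and C9 are the two carbons of the double bond, and each bears a methyl group. In the product `[H]/N=[N:7]\[CH:9](C)[CH:6](C)[O:5]C`, N7 is bonded to C9 and O5 is bonded to C6. So we can write the list on the board. N7-C9 forms. O5-C6 forms. O5-N7 breaks. C9-C6 drops to a single bond. The nitrogen-nitrogen double bond is drawn the same on both sides. The four reacting atoms make a ring of four atoms at the transition state.

What would one say from the structures alone? The forecaster reasoned that a four-centre insertion into an unactivated alkene is electronically disfavoured. It reasoned that the two methyl groups would help a positive character at C6, but that nothing would delocalise the forming charges. The forecaster concluded that the barrier should be high. It thought that O5-C6 would be long at the transition state, since that bond should form late. The forecaster pictured O5-N7 as stretched beyond its normal length but not dissociated.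

Now we take the questions one at a time, beginning with the height of the climb. For this case the calculation gives a barrier of 43.1 kcal/mol in electronic energy at B3LYP-D3/TZVP in the gas phase (above the separate reactants, each as the data set optimised it on its own). On the barrier: the blind forecast of 44.0 kcal/mol for the barrier in electronic energy at B3LYP-D3/TZVP in the gas phase (above the separate reactants, each as the data set optimised it on its own) lies 0.9 kcal/mol over the calculated value and counts as a hit. For the balance between the two sides the calculation gives a -30.7 kcal/mol reaction energy in electronic energy at B3LYP-D3/TZVP in the gas phase (between the molecules of the two sides, each as the data set optimised it on its own). For the way back we have a reverse barrier in electronic energy at B3LYP-D3/TZVP in the gas phase (above the product as the data set optimised it on its own) that comes to 73.8 kcal/mol.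

Next question: what does the four-membered ring look like at the saddle point? The calculated geometry has 2.28 Å for N7-C9 and 2.04 Å for O5-C6 and 2.01 Å for O5-N7 at the transition state. On the forming bond to oxygen: the forecast of 2.05 Å for O5-C6 is 0.01 Å longer than the calculated value and counts as a hit. On the breaking bond: the forecast of 1.82 Å for O5-N7 is 0.19 Å shorter than the calculated value.

Distances of different kinds of bond are awkward to set side by side, so we turn to bond orders. A word on what these mean here: the bond orders are of Wiberg's kind, in the IAO basis and the charges are IAO charges, at B3LYP-D3(BJ)/def2-SVP on the data set's geometries. For the two forming bonds, the bond order of N7-C9 at the transition state, 0.29, and that of O5-C6, 0.32, are about the same. Expressed as shares of the change, N7-C9 stands at 30% of its change in bond order at the transition state, and O5-C6 stands at 34% of its change in bond order. That gives us the second part of the problem: at the transition state, O5-C6 and N7-C9 are about equally far along. For the breaking bond, O5-N7 stands at 61% of its change in bond order at the transition state. Set against one of the forming bonds: at the transition state, N7-C9 is less advanced than O5-N7. The alkene bond shows a C9-C6 bond order of 1.44 at the transition state.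

Is there charge separation in the ring? The calculation puts a charge of -0.50 e on O5 and a charge of 0.04 e on C6. On the nitrogen side of the ring it finds a charge of 0.08 e on N7 and a charge of -0.19 e on C9.

And where does the saddle point stand between the two sides? Over the three bonds, on average the three forming and breaking bonds stand at 42% of their change in bond order, and this is a central transition state.

In short: a barrier of 43.1 kcal/mol in electronic energy at B3LYP-D3/TZVP in the gas phase (above the separate reactants, each as the data set optimised it on its own); O5-C6 and N7-C9 equally far along at the transition state.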